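In `[CH2:9]=[O+:2][O-:3].O=C[C:7](F)=[CH2:1]>>O=C[C@@:7]1(F)[O:3][O:2][CH2:9][CH2:1]1` the bonds to make are C9-C1 and O3-C7, and the double bonds to undo are C9-O2 and C1-C7: each of these drops to a single bond. Nothing is broken outright: no atom leaves, and every atom of the two molecules ends up in the one product.

The molecule on the left is a chain of three heavy atoms: the methylene carbon C9, the middle oxygen O2 with a formal plus charge, and the end oxygen O3 with a formal minus charge. The molecule on the right has a carbon-carbon double bond between the methylene end C1 and C7, and C7 also carries a fluorine and a formyl group. Both ends of the chain find a partner atom in that double bond: C9 pairs with C1, and O3 pairs with C7. C9-C1 and O3-C7 both form in the same step.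

Read around the product and the ring runs C7, O3, O2, C9, C1 and back to C7: a five-membered ring with the two oxygens next to each other. The oxygen-oxygen link of the chain stays in place and ends up in that ring. C1 and C9 become the two methylene groups of the ring, side by side. The fluorine and the formyl group stay on C7, which in the product carries four different groups: the fluorine, the formyl group, O3 and C1. The formal charges drawn on O2 and O3 are gone in the product. The saddle point that joins these structures is exo, with the formyl group s-cis to the C1-C7 double bond.

No structure was relaxed in a solvent: each number there rests on single points at the gas-phase geometries and is set against the gas phase; energies are electronic, at B3LYP-D3(BJ)/def2-SVP, the barrier counted from the complex of the two partners; 0.5 kcal/mol or less counts as about the same. For this saddle point the calculation gives a barrier of 0.8 kcal/mol in the gas phase. O3 is the oxygen at the end of the chain, the one that meets C7. With the conductor-like model, acetonitrile lowers the barrier by 0.2 kcal/mol; toluene lowers it by 0.1 kcal/mol: both count as about the same as in the gas phase. C9 is the carbon of that chain, the one that meets C1. With SMD, acetonitrile lowers the barrier by 0.6 kcal/mol; toluene lowers it by 0.5 kcal/mol: the second counts as about the same as in the gas phase. O2 stays bonded to O3 and to C9 all through, from the chain to the ring. Which of the two continuum models is used, the conductor-like one or SMD, moves the barrier by no more than 0.5 kcal/mol for either solvent. The charges are IAO charges. The labelled atoms are C9, O2 and O3 of the chain and C1 and C7 of the carbon-carbon double bond; at them C9-C1 and O3-C7 form, and C9-O2 and C1-C7 each drop to a single bond. Signs aside, the labelled atoms bear about as much charge at the transition state as at the reactant end of the path. Of every 100 steps computed alike whose labelled atoms bear about as much charge, signs aside, at the transition state, acetonitrile in the conductor-like model lowers the barrier in 51, leaves it about the same in 33 and raises it in 16: this step is one of the 33 with about the same barrier; in SMD acetonitrile lowers this step's barrier.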